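In `COC[C@@H:5]([CH3:6])[O:8][C:2](SC)=[S:3]>>COC[CH:5]=[CH2:6].CS[C:2](=[O:8])[SH:3]`, C5 carries a methoxymethyl group, one hydrogen, the methyl carbon C6 and the oxygen O8, and O8 leads on to C2, which bears a methylthio group and a double bond to the sulfur S3.

The step drawn here, read from left to right, is a Chugaev elimination.

The left side is one molecule, `COC[C@@H:5]([CH3:6])[O:8][C:2](=[S:3])SC`, a xanthate ester, with C5 as its stereocentre and H6 as one of the three hydrogens on C6. The right side has two molecules. The first, `[CH2:6]=[CH:5]COC`, is an alkene with a methoxy group on the carbon next to C5, and its double bond joins C5 to the methylene end C6. The second, `CS[C:2](=[O:8])[SH:3]`, is the sulfur-bearing fragment: C2 carries O8 as a carbonyl oxygen, the methylthio group and S3, and S3 carries the former H6 as a thiol hydrogen. At the transition state, the atoms H6, C6, C5, O8, C2 and S3 form a ring of six atoms. One bond is new on the product side, H6-S3. Two are gone, H6-C6 and C5-O8. C6-C5 rises to a double bond, O8-C2 rises to a double bond, and C2-S3 drops to a single bond.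

A reaction energy is the difference between the separate, relaxed molecules of the two sides; one set of geometries, optimised at B3LYP-D3(BJ)/def2-SVP, serves both levels; the energies are electronic, in the gas phase. This step's reaction energy is 16.8 kcal/mol at M06-2X/def2-TZVP and 16.0 kcal/mol at ωB97M-V/def2-TZVP, a shift of -0.8 kcal/mol. For this class (148 counted steps), the median shift is -0.8 kcal/mol, with eight of ten between -1.5 kcal/mol and -0.3 kcal/mol; this step is among those counted and lies inside that span. For a further step in this class, take 0.8 kcal/mol off its reaction energy at M06-2X/def2-TZVP to estimate the one at ωB97M-V/def2-TZVP, usually to within 0.7 kcal/mol, as far as that span reaches from the median; such a margin covers the move from one level to the other and says nothing of the error left at the second. Worked on this step, 16.8 kcal/mol less 0.8 kcal/mol makes 16.0 kcal/mol: the value at ωB97M-V/def2-TZVP, to the tenth.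

How often such an estimate holds was counted on some computed cases of the class; for further cases it may hold less often.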